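`[H]/N=[C:2](/[C:6](O)=[O:1])[C:4](N)=O`

Here are the bonds to be made and broken: C4-O1 has to form and C4-C2 has to break, in the reaction `[H]/N=[C:2](/[C:6](O)=[O:1])[C:4](N)=O>>N=[C:2]=[C:6](O)[O:1][C:4](N)=O`. Its class: steps of two public data sets, computed anew, in which bonds between the same elements form, break and change their order in the same pattern.

What is the reactant? It is one open-chain molecule built around C2. C2 carries a double bond to a nitrogen that bears one hydrogen, and it holds two carbon neighbours. One neighbour, C6, is a carboxylic acid carbon, with a hydroxyl group and a double bond to O1. The other, C4, is a primary amide carbon, with an amino group and its own carbonyl oxygen.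

Which atoms react? Look at C4, C2, C6 and O1. In the reactant, C4 is bonded to C2, and O1 is bonded to C6, one atom along the chain. What has to happen to C4, then? It gives up C2 and takes up O1, and it carries its amino group and its carbonyl oxygen with it. At the saddle point the reacting atoms form a ring of four atoms: C4, C2, C6 and O1.

And what happens at C6? C6-C2, a single bond in the reactant, rises to a double bond. C6-O1 drops to a single bond. The hydroxyl group on C6 stays in place, and so does the double bond from C2 to nitrogen.

What is new in the product? C2 now bears two double bonds, one to nitrogen and one to C6, and O1 now links C6 to the amide carbon C4.

Geometries from B3LYP-D3(BJ)/def2-SVP; on them electronic energies in the gas phase, barriers from the minimum at the reactant end of the path. 83.2 kcal/mol at M06-2X/def2-TZVP, 82.2 kcal/mol at ωB97M-V/def2-TZVP: this step's barrier moves by -1.0 kcal/mol between the two. For that change the class's median is -0.4 kcal/mol over 241 steps computed alike; eight of ten lie between -1.3 kcal/mol and +0.7 kcal/mol; this step lies inside that span. The class's median move, -0.4 kcal/mol, is small: what counts on a next step of this class computed alike is the allowance: the barrier at M06-2X/def2-TZVP with the median added came within 1.1 kcal/mol of the barrier at ωB97M-V/def2-TZVP in eight of ten or more of these steps. This step's own sum, 82.8 kcal/mol, misses its barrier at ωB97M-V/def2-TZVP by 0.6 kcal/mol: within the allowance; with nothing added the two barriers lie 1.0 kcal/mol apart; this step is one of the 241 steps counted.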